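What can be read from the drawings alone? The reactant is `C/[N:3]=[C:7](\N)[C:9](=[O:8])[NH:2]N`. C7 carries an amino group, is doubly bonded to N3, which bears a methyl group, and is singly bonded to C9. C9 is doubly bonded to O8 and singly bonded to N2, and N2 carries a hydrogen and a terminal amino group. The product is `C[N:3]([C:7](N)=[C:9]=[O:8])[NH:2]N`. There N2 sits on N3. So N2-N3 forms and N2-C9 breaks: the hydrazinyl group moves from the acyl carbon to the imine nitrogen. In the drawings C7-N3 drops to a single bond, and C9-C7 rises to a double bond, which leaves C9 doubly bonded on both sides, to C7 and to O8. The atoms N2, N3, C7 and C9 form a ring of four at the transition state, and O8 lies outside that ring.

How high is the barrier of such a migration, and what has to be known before a number can be borrowed from related reactions? To begin with, what counts as related, and how many reactions stand behind the numbers?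

What makes these reactions one class: N2-N3 forms, N2-C9 breaks, and C9-C7 and C9-O8 and C7-N3 change their bond order; one reactant molecule; the RGD1 data set, computed anew at B3LYP-D3(BJ)/def2-SVP. Nothing else is shared by rule. The numbers of the class are counted over 43 of the reactions of this class from the RGD1 data set that we have computed anew, each with a path of our own that joins its two ends.

Next, what do the energies refer to? For what comes below, the level is ωB97M-V/def2-TZVP//B3LYP-D3(BJ)/def2-SVP in the gas phase and the energies are given in electronic energy, unless something else is named; a barrier is counted from the minimum at the reactant end of the path. With that settled, the anchor is a median barrier of the class of 86.4 kcal/mol in electronic energy above the minimum at the reactant end of the path. How wide is the spread on the easy side? The same set of reactions has a 10th-percentile barrier of the class of 71.1 kcal/mol. What do these rearrangements cost between their end points? The count yields a median reaction energy of the class of 54.1 kcal/mol in electronic energy.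

What does that say for the present reaction, when it is itself taken out of the count? Held against the later calculation, the class card's estimate of 86.3 kcal/mol for the barrier in electronic energy above the minimum at the reactant end of the path at ωB97M-V/def2-TZVP//B3LYP-D3(BJ)/def2-SVP in the gas phase, made without this reaction, came out 13.6 kcal/mol too low. How trustworthy is this way of estimating at all? The test of the procedure on its own set leaves a mean absolute error of 9.7 kcal/mol for the card's own estimate of the barrier in electronic energy (the median of the other members), each member left out in turn. In that same test, for 28% of the members the left-out estimate lies within two kcal/mol of the calculated barrier.

Now the reaction's own energies. The path located for it has a barrier of 99.9 kcal/mol in electronic energy above the minimum at the reactant end of the path at ωB97M-V/def2-TZVP//B3LYP-D3(BJ)/def2-SVP in the gas phase. Where does the path end? The product side brings a reaction energy of 70.2 kcal/mol in electronic energy between the minima at the two ends of the path at ωB97M-V/def2-TZVP//B3LYP-D3(BJ)/def2-SVP in the gas phase. As for the place of the saddle point along the path, the transition state is central.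

Can the geometry be borrowed as well as the energy? For the forming bond the set has a median N2-N3 length of 1.81 Å at the transition states of the class, and for the breaking bond it has a 90th-percentile N2-C9 length of 1.95 Å. For the new bond of this reaction, the class card's estimate of 1.81 Å for N2-N3 at the transition state, made without this reaction, came out 0.01 Å too short. For the bond being given up, the class card's estimate of 1.57 Å for N2-C9 at the transition state, made without this reaction, came out 0.01 Å too short. The optimised saddle point itself has N2-N3 at 1.82 Å and N2-C9 at 1.58 Å at the transition state.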